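The reaction as drawn is `[CH2:9](NC(=O)C1CCCCC1)[c:5]1n(C)c(cc(=O)c1O)C.c1ccc2c(C([N:1](C2=O)[O:8])=O)c1>>Cc1n([c:5](c(O)c(=O)c1)[CH:9]NC(=O)C1CCCCC1)C.O=C1[N:1](C(c2c1cccc2)=O)[OH:8]`. Read left to right, the step is a hydrogen atom transfer to the phthalimide N-oxyl radical. In the substrate, C5 belongs to a six-membered ring that also holds a ring nitrogen bearing a methyl group. The neighbouring ring carbon bears a hydroxyl group. C5 carries the methylene carbon C9, which is bonded to an amide nitrogen, and the carbonyl carbon of that amide is attached to a cyclohexane ring. In the phthalimide oxyl, O8 is bonded to N1, and N1 stands between the two carbonyl groups of a five-membered ring. On the product side, C9 has lost H9 and O8 bears it: C9-H9 breaks and H9-O8 forms.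

The forecaster had the structures, the changing bonds, the method and what was asked, and no number. The forecaster reasoned that C9 would be activated twice over. It thought that the lone pair of the amide nitrogen should stabilise the developing radical. It expected delocalisation into the amide carbonyl to reduce this help. The radical should also be able to spread into the ring at C5. The forecaster reasoned that the hydroxyl group and the ring nitrogen would enrich that ring further. It expected this to suit the polar demand of the electrophilic oxyl radical. The forecaster judged that the oxygen-hydrogen bond formed at O8 would be only moderately strong. It expected the weakened C9-H9 bond to make the step mildly exothermic. Loss of zero-point energy in the stretching mode should lower the barrier. The forecaster assumed that the free energy term would change little for partners already associated. A near-thermoneutral transfer between carbon and oxygen should give a fairly symmetric transition state. The forecaster reasoned that intrinsically shorter oxygen-hydrogen bonds would leave H9-O8 slightly shorter than C9-H9. Mild exothermicity should keep C9-H9 only moderately stretched.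

For the energies, counting starts at the complex of the two partners, with gas-phase free energy (low modes treated after Grimme, 298 K, 1 atm). Energies and structures were produced by OrbMol v2, a neural network potential. The potential was fitted to ωB97M-V with def2-TZVPD. The electronic energies were corrected by a small network taught on like steps at the potential's target DFT level. The hydrogen transfer has a 16.2 kcal/mol barrier. The blind forecast of 12.0 kcal/mol for the barrier proved 4.2 kcal/mol too low. Next comes a -3.1 kcal/mol reaction energy from the first minimum to the last, where the products stay together as one complex. The barrier starts from a single conformer and arrangement of the partners, and a lower one may exist.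

The optimised structures give a C5-C9 length of 1.51 Å at the path's reactant end, C5-C9 measuring 1.48 Å at the saddle point and C5-C9 measuring 1.40 Å at the product end of the path. On the imide side they show N1-O8 measuring 1.25 Å at the reactant end of the path, N1-O8 measuring 1.32 Å in the transition state and N1-O8 measuring 1.36 Å in the path's last minimum. The bond to the transferring hydrogen on the substrate appears with a C9-H9 length of 1.09 Å at the start of the path and C9-H9 measuring 1.27 Å at the transition state. The forecast of 1.29 Å for C9-H9 lay 0.02 Å too long. The bond to the same hydrogen on the oxygen side appears with H9-O8 measuring 0.97 Å at the product end of the path and H9-O8 measuring 1.29 Å at the transition state. The forecast of 1.24 Å for H9-O8 turned out 0.05 Å too short. Thermal terms stem from the uncorrected potential.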